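Start with me at the reactant end of the path, where every bond still stands as drawn. Here is the step: `CC(C)(C)[C@:8]1(F)[CH:1]=[CH:3][C:2]1=O>>CC(C)(C)/[C:8](F)=[CH:1]/[CH:3]=[C:2]=O`. Take the left-hand structure and walk round its ring. You meet four carbons: C8, C1, C3 and C2. C8 carries a fluorine and a tert-butyl group, and it is a stereocentre. C1 and C3 each carry one hydrogen, and they share the ring's carbon-carbon double bond. C2 carries the carbonyl oxygen, and its single bond to C8 closes the ring.

Now read the right-hand structure atom by atom. The ring is gone. C2-C8 breaks, and you can see that no new link between atoms appears anywhere. C8, C1, C3 and C2 still stand in a row, with C8 and C2 now as the two ends of the chain. What you do see is the double bonds moving along that row. C1-C8 rises to a double bond. C3-C1 drops to a single bond. C2-C3 rises to a double bond, which leaves C2 with two double bonds, one to C3 and one to oxygen. On the right C8 is a doubly bonded carbon, so the stereocentre of the left-hand drawing is gone. The fluorine and the tert-butyl group sit on C8 on both sides of the arrow.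

The step drawn here, read from left to right, is an electrocyclic ring opening of a cyclobutenone to a vinylketene.

You need two conventions for the walk along the path. Here the level is B3LYP-D3(BJ)/def2-SVP in the gas phase, energies are told in electronic energy and a barrier is measured from the minimum at the reactant end of the path, save where something else is named. Bond orders are Wiberg bond orders in the IAO basis. Along the path the bonds change in one stage.

Keep your eye on C2-C8, the bond that breaks. 52% of the way along the stretch of the path in which the bonds change, the electronic energy at B3LYP-D3(BJ)/def2-SVP in the gas phase lies 32.4 kcal/mol above the minimum at the reactant end of the path; C2-C8 measures 2.02 Å (bond order 0.53).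

Where along the stretch is that bond halfway through its change? C2-C8 is half changed at 56% of the stretch of the path in which the bonds change.

Where does the transition state lie? The transition state lies at 62% of that stretch.

And how high is that saddle point? The calculation finds a barrier of 34.3 kcal/mol at B3LYP-D3(BJ)/def2-SVP in the gas phase, in electronic energy, above the minimum at the reactant end of the path. A second level gives a barrier of 37.9 kcal/mol at ωB97M-V/def2-TZVP//B3LYP-D3(BJ)/def2-SVP in the gas phase, in electronic energy, above the minimum at the reactant end of the path.

How far has the bond change come at the transition state? Judged by how far the bond change has come at the transition state, 59% (under 40% early, over 60% late), the transition state is central; the per cent of the stretch says where it lies on the way, which is another measure.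

Go on past the saddle point, and look once more at C2-C8, between C2 with its oxygen and C8 with its fluorine. 76% of the way along the stretch of the path in which the bonds change, the electronic energy at B3LYP-D3(BJ)/def2-SVP in the gas phase lies 31.4 kcal/mol above the minimum at the reactant end of the path; C2-C8 measures 2.23 Å (bond order 0.24). The path goes on beyond the point at 76% of that stretch: the energy there is still 39.6 kcal/mol above the minimum at the product end of the path. For the whole step the calculation gives a -8.2 kcal/mol reaction energy at B3LYP-D3(BJ)/def2-SVP in the gas phase, in electronic energy, between the minima at the two ends of the path.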